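Which groups sit on and next to the reacting atoms in `C=[C:9]1[O:7][C:2](=O)[C@:4]1(C)c1ccncc1>>C=[C:9]=[O:7].C[C:4](c1ccncc1)=[C:2]=O`? C9 carries a methylene group through an exocyclic double bond. C2 carries a carbonyl oxygen. C4 carries a methyl group and a pyridyl group, which is joined through the ring carbon opposite the pyridine nitrogen. O7 carries nothing beyond its two ring bonds, to C9 and to C2.

As drawn, from left to right, this step is a [2+2] cycloreversion of a 4-alkylidene beta-lactone to two ketenes.

What is the reactant? `C=[C:9]1[O:7][C:2](=O)[C@:4]1(C)c1ccncc1` holds a ring of four atoms, read round as C2, O7, C9 and C4. C2 and O7 form the ester linkage of the lactone, with O7 as the ring oxygen. C9 is an alkene carbon bonded to O7, to C4 and to the methylene carbon. C4 has four carbon neighbours, namely C2, C9, the methyl carbon and the pyridyl carbon, and it is drawn as a stereocentre.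

Which bonds change? Two ring bonds break, C4-C9 and C2-O7, and these two stand opposite each other in the ring. The other two ring bonds stay in place: C4-C2 rises to a double bond, and O7-C9 rises to a double bond. The methylene double bond on C9 and the carbonyl bond on C2 stay as drawn. The methyl and pyridyl groups stay on C4, and no hydrogen moves.

What is new in the products? The one molecule becomes two ketenes. In `C=[C:9]=[O:7]`, C9 now bears two double bonds, one to its methylene carbon and one to O7. In `C[C:4](=[C:2]=O)c1ccncc1`, C2 bears two double bonds, one to C4 and one to its oxygen, and C4 bears three neighbours, with its stereocentre gone.

Counted from the reactant at its lowest located minimum; in this class one molecule passes through the saddle point; all at B3LYP-D3(BJ)/def2-SVP, geometries and harmonic frequencies too, as an ideal gas at 298.15 K and 1 atm.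

The Gibbs free energy of activation is the electronic barrier plus the changes in zero-point energy and thermal enthalpy, plus the entropy term, which is minus the temperature times the change in entropy.

The barrier goes from 48.0 kcal/mol in electronic energy to 45.3 kcal/mol in free energy: by -2.7 kcal/mol.

The entropy term alone comes to -0.3 kcal/mol: a single molecule keeps its translation and nearly all its rotation on the way to the saddle point.

Over 55 counted reactions of the class: a median of -3.2 kcal/mol, -3.7 kcal/mol to -2.8 kcal/mol for four in five; here it lies over that range.

What to try on a further reaction of the class: take off 3.2 kcal/mol, allow a margin of 0.5 kcal/mol; at least four cases in five stayed inside that.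

48.0 kcal/mol less 3.2 kcal/mol leaves 44.8 kcal/mol; computed: 45.3 kcal/mol; the gap, 0.5 kcal/mol, lies inside the margin; the margin is the longer of that range's two sides from the median, so a reaction beyond the end nearer the median can still lie inside it.

How often such an estimate holds was counted on some computed cases of the class; for further cases it may hold less often.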